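`C[C:3]#[N+:7][CH2-:5].C[C:6]#[CH:4]`

What does changing the group on C3 do to the barrier of this cycloaddition, and which other quantity changes along with it from member to member?

Take the methyl member as drawn: `C[C:3]#[N+:7][CH2-:5].C[C:6]#[CH:4]>>C[C:3]1=[N:7][CH2:5][CH:4]=[C:6]1C`. The nitrile ylide `[CH2-:5][N+:7]#[C:3]C` carries the varied group on C3. C3 is bonded to N7, and N7 is bonded in turn to the methylene end C5. The partner in every member is propyne `[CH:4]#[C:6]C`, with a methyl group on C6 and a hydrogen on C4. In every member C3-C6 and C5-C4 form, C3-N7 goes from triple to double, and C6-C4, drawn triple in propyne, is drawn double in the product `C[C:6]1=[CH:4][CH2:5][N:7]=[C:3]1C`. The ring of that product has five atoms, four carbons and one nitrogen. In the ring, the group on C3 and the methyl on C6 sit on neighbouring atoms.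

Only the group on C3 differs, and as drawn the members fall into two pairs. In the methyl member and the tert-butyl member `[CH2-:5][N+:7]#[C:3]C(C)(C)C`, an alkyl group joins C3 through a saturated carbon, which bears three hydrogens in methyl and three methyl groups in tert-butyl. In the phenyl member `[CH2-:5][N+:7]#[C:3]c1ccccc1` and the 4-fluorophenyl member `[CH2-:5][N+:7]#[C:3]c1ccc(F)cc1`, C3 is bonded directly to a carbon of a benzene ring. The fluorine in 4-fluorophenyl stands para to that carbon.

From the structures alone, the forecaster reasoned that an alkyl group on C3 would leave the dipole unconjugated and electron-rich, and that the methyl member should have the lowest barrier. The tert-butyl group would be electronically similar, but it should meet the methyl on C6 while C3-C6 forms. That contact was expected to put its barrier above that of methyl. The forecaster argued that an aryl group on C3 would conjugate with the dipole and lower its filled orbital, but was probably mistaken about the lowering, since such conjugation normally raises the highest filled orbital. On the forecaster's reasoning, part of that stabilization should be lost at the transition state, and the phenyl member should then stand above both alkyl members. The forecaster thought that the para fluorine would withdraw electron density and push the 4-fluorophenyl member a step above phenyl.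

For the energies, the level is ωB97M-V/def2-TZVP//B3LYP-D3(BJ)/def2-SVP in the gas phase, the energies are given in electronic energy and a barrier is counted from the separated molecules, unless something else is named.

The blind forecast that the barriers would rise in the order the methyl member, the tert-butyl member, the phenyl member and the 4-fluorophenyl member stays open: the calculation does not settle it: in rising order of the barrier in electronic energy above the separated molecules at ωB97M-V/def2-TZVP//B3LYP-D3(BJ)/def2-SVP in the gas phase: the tert-butyl member, 9.3 kcal/mol, and the methyl member, 9.5 kcal/mol, and the phenyl member, 9.8 kcal/mol, and the 4-fluorophenyl member, 10.0 kcal/mol, about the same. Across the four members the barriers span a range of 0.7 kcal/mol between the lowest and the highest value of the barrier in electronic energy above the separated molecules at ωB97M-V/def2-TZVP//B3LYP-D3(BJ)/def2-SVP in the gas phase in the series.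

Now the reaction energies.

In rising order of the reaction energy in electronic energy between the separate, relaxed molecules of the two sides at ωB97M-V/def2-TZVP//B3LYP-D3(BJ)/def2-SVP in the gas phase: the methyl member, -95.9 kcal/mol; the phenyl member, -93.5 kcal/mol, and the 4-fluorophenyl member, -93.4 kcal/mol, and the tert-butyl member, -93.4 kcal/mol, about the same.

Next comes the geometry of the saddle point, one forming bond at a time, beginning with the bond at the substituted carbon.

In rising order of the length of C3-C6 at the transition state: the methyl member, 2.46 Å; the phenyl member, 2.50 Å, and the 4-fluorophenyl member, 2.51 Å, and the tert-butyl member, 2.51 Å, about the same.

Then the bond at the methylene end.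

In rising order of the length of C5-C4 at the transition state: the 4-fluorophenyl member, 2.40 Å, and the phenyl member, 2.41 Å, and the tert-butyl member, 2.42 Å, about the same; the methyl member, 2.48 Å.

The next quantity needs a definition: by bond order is meant the Wiberg bond order in the IAO basis, at B3LYP-D3(BJ)/def2-SVP. How far have the two new bonds come at the saddle point? The transition state is early in all four members. On average the two forming bonds stand at 20% of their change in bond order at the transition state of the methyl member, and on average the two forming bonds stand at 20% of their change in bond order at the transition state of the tert-butyl member. For the aryl pair, on average the two forming bonds stand at 20% of their change in bond order at the transition state of the phenyl member, and on average the two forming bonds stand at 20% of their change in bond order at the transition state of the 4-fluorophenyl member.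

How evenly do the two bonds change? The calculation has a synchronicity of 0.95 at the transition state of the methyl member. Beside it stand a synchronicity of 0.92 at the transition state of the phenyl member, a synchronicity of 0.92 at the transition state of the 4-fluorophenyl member and a synchronicity of 0.92 at the transition state of the tert-butyl member.

Bond by bond, member by member, the comparison comes out like this. C5-C4 and C3-C6 are about equally far along at the transition state of the methyl member, and C5-C4 and C3-C6 are about equally far along at the transition state of the tert-butyl member. C5-C4 and C3-C6 are about equally far along at the transition state of the phenyl member, and C5-C4 and C3-C6 are about equally far along at the transition state of the 4-fluorophenyl member.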